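Bonds to make and break in `O=[N+]([O-])c1ccc([C:6]#[N+:7][CH2-:2])cc1.c1csc([C:3]#[CH:4])c1>>O=[N+]([O-])c1ccc([C:6]2=[N:7][CH2:2][CH:4]=[C:3]2c2cccs2)cc1`: C6-C3 and C2-C4 are the two to make, and no bond is drawn as breaking outright.

As drawn, from left to right, this step is a 1,3-dipolar cycloaddition of a nitrile ylide to an alkyne.

Left side, the ylide: a three-atom chain of C6, N7 and C2. C6 carries a phenyl ring with a nitro group para to it, and a triple bond joins C6 to N7. N7 has a formal plus charge and a single bond to C2, a methylene end with a formal minus charge. Left side, the alkyne: its two ends differ. C3 carries a thiophene ring, attached through the ring carbon next to sulfur, and C4 carries one hydrogen.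

Right side: one neutral molecule with a five-membered ring, running C6, N7, C2, C4, C3 and back to C6. C6-C3 joins the carbon bearing the nitrophenyl group to the carbon bearing the thiophene. C2-C4 joins the methylene carbon to the alkyne carbon with the hydrogen. The nitrophenyl and thiophene groups stand on neighbouring ring atoms, C6 and C3. C6-N7 is triple on the left and double on the right, and the same goes for C3-C4. N7 has two neighbours in the ring, no hydrogen and no formal charge. C2 is the one saturated carbon of the ring, with two hydrogens and no formal charge.

Both levels are run on one set of geometries, from B3LYP-D3(BJ)/def2-SVP; a reaction energy is the difference between the separate, relaxed molecules of the two sides; the energies are electronic, in the gas phase. From B3LYP/def2-SVP to B3LYP-D3(BJ)/def2-SVP this step's reaction energy goes from -82.5 kcal/mol to -92.0 kcal/mol, a shift of -9.5 kcal/mol. Among the 296 steps counted for this class, the shift has a median of -7.3 kcal/mol, eight of ten from -9.4 kcal/mol to -5.8 kcal/mol; among those counted, this step lies under that span. On a further step of the class, the reaction energy at B3LYP-D3(BJ)/def2-SVP is estimated as the one at B3LYP/def2-SVP less 7.3 kcal/mol; the margin is 2.1 kcal/mol, that span's farthest reach from its median; that margin is on the change of level alone. This step by the rule: -82.5 kcal/mol less 7.3 kcal/mol comes to -89.8 kcal/mol; the value computed at B3LYP-D3(BJ)/def2-SVP is -92.0 kcal/mol, a gap of 2.2 kcal/mol, outside the margin.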